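In this case the forecaster saw the structures and the bonds that change, and it saw no number of the calculation. It had no energy, no length and no bond order to start from. The reaction as drawn is `C/[N:4]=[N+:8](\C)[N-:5]c1ccc(Br)cc1.[CH:9]#[CH:1]>>C[N:4]1[N:8](C)[N:5](c2ccc(Br)cc2)[CH:1]=[CH:9]1`. The step drawn here, read from left to right, is a 1,3-dipolar cycloaddition of an azimine to an alkyne. Partner A is `C/[N:4]=[N+:8](\C)[N-:5]c1ccc(Br)cc1`, which bears N4, N5 and N8, and partner B is `[CH:9]#[CH:1]`, which bears C1 and C9. In partner A, N4 carries a methyl group and a double bond to N8, N8 carries another methyl group and the formal positive charge, and N5 carries the bromophenyl ring and the formal negative charge. Partner B has two carbons, C1 and C9, each bearing one hydrogen. The new bonds N4-C9 and N5-C1 form, and the product holds a five-membered ring of N4, N8, N5, C1 and C9.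

The forecaster reasoned that partner B could lend the two new bonds no difference of its own, and that any imbalance would have to come from partner A. It reasoned that the bromophenyl ring would draw the negative charge of N5 into the arene and so reduce its nucleophilicity. It thought that the methylated N4 would be the harder and more localized end and would pair with a carbon of partner B earliest. The forecaster expected N5-C1 to stay the longer of the two forming bonds at the saddle point. The forecaster judged that the gap would be moderate because twisting would partly interrupt the conjugation with the ring. The forecaster assumed that partner B would be a poor partner because it would have to bend its linear carbons considerably. It assumed that partner A would be a reactive dipole with weak nitrogen-nitrogen bonds and a shallow distortion cost. The forecaster concluded that these two opposing tendencies would settle on one barrier above the pre-reaction complex. It pictured partner B only partly bent and partner A only partly pyramidalized at the saddle point. The forecaster concluded that forming bonds of that reach would describe a transition state roughly midway along the path.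

What the calculation finds begins with the shape of the path. The path runs in one stage, and its saddle point carries a single imaginary frequency of 448i cm-1. N4-C9 makes up 56% of the stretching of the two forming bonds in the imaginary mode, and N5-C1 makes up 44% of the stretching of the two forming bonds in the imaginary mode. The optimised structure has N4-C9 at 2.04 Å at the transition state. The forecast of 2.15 Å for N4-C9 was 0.11 Å too long, which counts as a hit. The same structure also has N5-C1 at 2.25 Å. The forecast of 2.30 Å for N5-C1 was 0.05 Å too long, which counts as a hit. The other end of the climb has N4-C9 at 1.40 Å at the product end of the path and N5-C1 at 1.44 Å.

For the state of the bonds, by bond order is meant the Wiberg bond order in the IAO basis, by charge the IAO charge, at B3LYP-D3(BJ)/def2-SVP. The saddle point holds a bond order of 0.39 for N4-C9 at the transition state and a bond order of 0.29 for N5-C1. The bonds within the partners stand at a bond order of 1.28 for N4-N8, a bond order of 1.28 for N8-N5 and a bond order of 2.53 for C9-C1. N4-C9 has covered 35% of the way to its product bond order, and N5-C1 has covered 28% of the way to its product bond order. On average the two forming bonds stand at 32% of their change in bond order. On where the saddle point lies, the blind forecast that the transition state would be central does not hold: the saddle point is early. Between the partners, partner A has given up 0.04 e of charge at the transition state and partner B has taken up 0.04 e of charge at the transition state.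

The energies remain, and energies are given in electronic energy at ωB97M-V/def2-TZVP//B3LYP-D3(BJ)/def2-SVP in the gas phase, unless something else is named, and a barrier is counted from the complex of the two partners. The step as a whole has a reaction energy in electronic energy between the minima at the two ends of the path at ωB97M-V/def2-TZVP//B3LYP-D3(BJ)/def2-SVP in the gas phase that comes to -46.9 kcal/mol. The climb can also be split by partner. The electronic distortion energy of partner A at B3LYP-D3(BJ)/def2-SVP in the gas phase, 15.1 kcal/mol, is larger than that of partner B, 9.4 kcal/mol. At this level partner A is thus the costlier one to distort, against the forecaster's guess that its distortion cost would be shallow. The 15.1 kcal/mol of electronic energy to distort partner A, the 9.4 kcal/mol of electronic energy to distort partner B and the electronic interaction energy of -11.6 kcal/mol between them add up to the barrier of 12.9 kcal/mol in electronic energy above the separated molecules at B3LYP-D3(BJ)/def2-SVP in the gas phase. The step has a 19.9 kcal/mol barrier in electronic energy above the complex of the two partners at ωB97M-V/def2-TZVP//B3LYP-D3(BJ)/def2-SVP in the gas phase. The blind forecast of 19.0 kcal/mol for the barrier in electronic energy above the complex of the two partners at ωB97M-V/def2-TZVP//B3LYP-D3(BJ)/def2-SVP in the gas phase was 0.9 kcal/mol too low, which counts as a hit.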